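`C[Si](C)(C)O[C@@H:6]1[C:5](C)=[C:3](C)[C:9]1=O`

On the four-membered ring as drawn, C6 carries a hydrogen and an oxygen with a trimethylsilyl group on it, C5 and C3 each carry a methyl group and share the ring double bond, and C9 is the carbonyl carbon, joined to both C6 and C3. The reaction to read is `C[Si](C)(C)O[C@@H:6]1[C:5](C)=[C:3](C)[C:9]1=O>>C[Si](C)(C)O/[CH:6]=[C:5](\C)[C:3](C)=[C:9]=O`. As drawn, from left to right, this step is an electrocyclic ring opening of a cyclobutenone to a vinylketene. The bookkeeping is plain: C9-C6 breaks, C9-C3 rises to a double bond, C5-C6 rises to a double bond, and C3-C5 drops to a single bond. The silyl-bearing oxygen stays on C6, and C9 ends as the middle carbon of the ketene.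

The saddle point and the minima on both sides were optimised at B3LYP-D3(BJ)/def2-SVP, and each other level here is a single point on those geometries. How high is the barrier for this step, what is the reaction energy, and how far do those numbers differ from level to level?

For the energies here, barriers are counted from the reactant at its lowest located minimum; unless something else is named they are given in electronic energy, in the gas phase, at B3LYP-D3(BJ)/def2-SVP. The calculation starts us off with a 24.1 kcal/mol barrier in electronic energy above the reactant at its lowest located minimum at B3LYP-D3(BJ)/def2-SVP in the gas phase. Beside that barrier stands a 3.3 kcal/mol reaction energy in electronic energy between the separate, relaxed molecules of the two sides at B3LYP-D3(BJ)/def2-SVP in the gas phase.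

Take B3LYP/6-31G(d) next, where the step has a 26.3 kcal/mol barrier in electronic energy above the reactant at its lowest located minimum at B3LYP/6-31G(d)//B3LYP-D3(BJ)/def2-SVP in the gas phase. For the two sides this single point gives a 4.5 kcal/mol reaction energy in electronic energy between the separate, relaxed molecules of the two sides at B3LYP/6-31G(d)//B3LYP-D3(BJ)/def2-SVP in the gas phase. Set against the starting numbers, going from B3LYP-D3(BJ)/def2-SVP to B3LYP/6-31G(d)//B3LYP-D3(BJ)/def2-SVP, in electronic energy in the gas phase, raises the barrier, counted from the reactant at its lowest located minimum, by 2.2 kcal/mol.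

Next in line is B3LYP-D3(BJ)/6-31G(d), with a 24.5 kcal/mol barrier in electronic energy above the reactant at its lowest located minimum at B3LYP-D3(BJ)/6-31G(d)//B3LYP-D3(BJ)/def2-SVP in the gas phase. The two sides come out with a 4.9 kcal/mol reaction energy in electronic energy between the separate, relaxed molecules of the two sides at B3LYP-D3(BJ)/6-31G(d)//B3LYP-D3(BJ)/def2-SVP in the gas phase. As for the shift, going from B3LYP-D3(BJ)/def2-SVP to B3LYP-D3(BJ)/6-31G(d)//B3LYP-D3(BJ)/def2-SVP, in electronic energy in the gas phase, moves the barrier, counted from the reactant at its lowest located minimum, by 0.3 kcal/mol, which counts as about the same.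

Then comes B3LYP-D3(BJ)/def2-TZVP, which gives the step a 22.9 kcal/mol barrier in electronic energy above the reactant at its lowest located minimum at B3LYP-D3(BJ)/def2-TZVP//B3LYP-D3(BJ)/def2-SVP in the gas phase. Its partner for the two sides is a 0.7 kcal/mol reaction energy in electronic energy between the separate, relaxed molecules of the two sides at B3LYP-D3(BJ)/def2-TZVP//B3LYP-D3(BJ)/def2-SVP in the gas phase. On the barrier, going from B3LYP-D3(BJ)/def2-SVP to B3LYP-D3(BJ)/def2-TZVP//B3LYP-D3(BJ)/def2-SVP, in electronic energy in the gas phase, lowers the barrier, counted from the reactant at its lowest located minimum, by 1.2 kcal/mol.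

Now M06-2X/6-31G(d) on the same geometries: the calculation has a 27.5 kcal/mol barrier in electronic energy above the reactant at its lowest located minimum at M06-2X/6-31G(d)//B3LYP-D3(BJ)/def2-SVP in the gas phase. Across the step stands a 5.3 kcal/mol reaction energy in electronic energy between the separate, relaxed molecules of the two sides at M06-2X/6-31G(d)//B3LYP-D3(BJ)/def2-SVP in the gas phase. For this single point, going from B3LYP-D3(BJ)/def2-SVP to M06-2X/6-31G(d)//B3LYP-D3(BJ)/def2-SVP, in electronic energy in the gas phase, raises the barrier, counted from the reactant at its lowest located minimum, by 3.4 kcal/mol.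

The remaining single point, ωB97M-V/def2-TZVP, brings a 27.5 kcal/mol barrier in electronic energy above the reactant at its lowest located minimum at ωB97M-V/def2-TZVP//B3LYP-D3(BJ)/def2-SVP in the gas phase. With it comes a 5.1 kcal/mol reaction energy in electronic energy between the separate, relaxed molecules of the two sides at ωB97M-V/def2-TZVP//B3LYP-D3(BJ)/def2-SVP in the gas phase. And for the shift here, going from B3LYP-D3(BJ)/def2-SVP to ωB97M-V/def2-TZVP//B3LYP-D3(BJ)/def2-SVP, in electronic energy in the gas phase, raises the barrier, counted from the reactant at its lowest located minimum, by 3.3 kcal/mol.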